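`CCC[C@@:7]1(C)[CH2:4][C:3](=O)[O:9]1>>CCC[C:7](C)=[CH2:4].O=[C:3]=[O:9]`

`C[C@@:7]1(c2ccc(C#N)cc2)[CH2:4][C:3](=O)[O:9]1>>C[C:7](c1ccc(C#N)cc1)=[CH2:4].O=[C:3]=[O:9]`

The two reactions shown share their class: either one, taken from left to right as drawn, is a loss of carbon dioxide from a beta-lactone ([2+2] cycloreversion to an alkene).

In both members the left-hand side is a single molecule built on a four-membered ring of three carbons and one oxygen, and the right-hand side is two molecules, an alkene and carbon dioxide. The ring atoms carry the same labels in both reactions: C7 bears a methyl group and is bonded to the ring oxygen O9 and to the methylene carbon C4, while the carbonyl carbon C3 links C4 and O9. On the right-hand side, two ring bonds are gone: C4-C3 breaks and C7-O9 breaks. C4-C7 rises to a double bond, the double bond of the alkene. O9-C3 rises to a double bond, one of the two in carbon dioxide. The one group that is changed stands on C7, an atom whose bonds change: the propyl member has a propyl group there, and the 4-cyanophenyl member has a 4-cyanophenyl group, a benzene ring with the cyano group para to its bond to C7. On the left-hand side this group sits on the ring carbon bonded to O9. On the right-hand side it sits on the same C7, one end of the alkene double bond, and carbon dioxide holds no part of it.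

Reactants and products keep their gas-phase structures, and the solvent model is applied to these in a single-point calculation; lower means more negative or less positive, and a lower member is named only where the two differ by more than 1.0 kcal/mol; a reaction energy is, for both members, the difference between the separate, relaxed molecules of the two sides, left-hand side subtracted from right-hand side; only the medium changes; the reaction energies stay electronic and at B3LYP-D3(BJ)/def2-SVP.

For the reaction energy in the gas phase the calculation returns -6.1 kcal/mol for the propyl member and -9.3 kcal/mol for the 4-cyanophenyl member; the 4-cyanophenyl member's reaction energy is the lower of the two, by 3.2 kcal/mol.

In a conductor-like polarizable continuum model of toluene, -4.3 kcal/mol is computed as the reaction energy of the propyl member, -7.8 kcal/mol as that of the 4-cyanophenyl member, so that the 4-cyanophenyl member lies 3.5 kcal/mol lower.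

On paper, the 4-cyanophenyl member's reaction forwards and the propyl member's backwards add up to an exchange, whose energy is the 4-cyanophenyl member's reaction energy less the propyl member's.

The propyl member's reaction energy shifts by +1.8 kcal/mol between the gas phase and the conductor-like model of toluene; the 4-cyanophenyl member's shifts by +1.5 kcal/mol; the difference was -3.2 kcal/mol and becomes -3.5 kcal/mol: a change of 0.3 kcal/mol.

For this class the count runs over 196 pairs, which draw on 106 reactions: a pair's difference changes by a median of 0.3 kcal/mol, against 1.4 kcal/mol for a reaction energy alone, both as sizes; in eight pairs out of ten the change is 0.5 kcal/mol or less; 140 pairs can be ranked in the gas phase, and in the conductor-like model of toluene the ranking is unchanged in 133, reversed in none and lost, as too close, in 7; that count includes this pair.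

Looking ahead to the next pair of this class, the difference in the conductor-like model of toluene can be put equal to the one in the gas phase, a rule that is off by 0.5 kcal/mol or less eight times out of ten; the lower member stays the lower in 133 of 140 pairs that can be ranked; one reaction energy alone shifts by 1.4 kcal/mol in the median, at least double the 0.3 kcal/mol of a difference; the 0.5 kcal/mol reflects how the differences scatter, not how accurate the continuum model is.

This pair: a change of 0.3 kcal/mol in the difference, within the 0.5 kcal/mol that covers eight pairs in ten; and the 4-cyanophenyl member keeps the lower reaction energy from the gas phase to the conductor-like model of toluene.

How often such an estimate holds was counted on some computed cases of the class; for further cases it may hold less often.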